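Start with the drawing, and you will see nearly everything that matters here. This is the reaction for the dimethylcarbamoyl member: `CN(C)C(=O)[CH:8]=[N+:6]=[N-:2].FC(F)[C:7]#[CH:4]>>CN(C)C(=O)[C@H:8]1[N:6]=[N:2][CH:4]=[C:7]1C(F)F`. The diazo carbon C8 carries one hydrogen and the dimethylcarbamoyl group. The alkyne `[CH:4]#[C:7]C(F)F` has the difluoromethyl group on C7 and a hydrogen on C4. Now take the dimethylcarbamoyl group away and put a second hydrogen on C8, and you have `[CH2:8]=[N+:6]=[N-:2]`, the diazo partner of the hydrogen member, facing the same alkyne. Where does the change sit? Directly on C8, an atom that gains a bond. Two bonds form, C8-C7 and N2-C4, and the reacting atoms C8, N6, N2, C4 and C7 close a ring of five atoms.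

What would you look for with only these drawings in hand? The forecaster reasoned that the two fluorines would make the alkyne mildly electron-poor. It thought such an alkyne would react best with a nucleophilic dipole with a high-lying occupied orbital. The forecaster judged the parent diazo compound to be that kind of dipole. The forecaster argued that the amide carbonyl on C8 would draw electron density out of the diazo unit. It expected this to weaken the orbital interaction and to raise the barrier. It concluded that the hydrogen member would have the lower barrier. It also guessed a figure for the gap between the two members.

Unless something else is named, barriers are counted from the separated molecules and given in electronic energy, in the gas phase, at ωB97M-V/def2-TZVP//B3LYP-D3(BJ)/def2-SVP. The blind forecast that the hydrogen member would have the lower barrier holds: the barrier in electronic energy above the separated molecules at ωB97M-V/def2-TZVP//B3LYP-D3(BJ)/def2-SVP in the gas phase for the hydrogen member, 10.7 kcal/mol, is lower than that for the dimethylcarbamoyl member, 17.6 kcal/mol. On the size of the gap, the blind forecast of 4.0 kcal/mol for the gap by which the hydrogen member would lie below the other, both barriers taken in electronic energy above the separated molecules at ωB97M-V/def2-TZVP//B3LYP-D3(BJ)/def2-SVP in the gas phase, came out 2.9 kcal/mol too small. Going from the hydrogen member to the dimethylcarbamoyl member, the barrier in electronic energy above the separated molecules at ωB97M-V/def2-TZVP//B3LYP-D3(BJ)/def2-SVP in the gas phase of the dimethylcarbamoyl member lies 6.9 kcal/mol above that of the hydrogen member. For comparison, the barrier in electronic energy above the separated molecules at B3LYP-D3(BJ)/def2-SVP in the gas phase for the dimethylcarbamoyl member, 11.8 kcal/mol, is higher than that for the hydrogen member, 7.1 kcal/mol.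

Now open up the two transition states. The bond orders are of Wiberg's kind, in the IAO basis and the charges are IAO charges, at B3LYP-D3(BJ)/def2-SVP. How far has each member come? The transition state is early in both members. The group sits on C8, and the bond to ask about is C8-C7. In the calculation, C8-C7 at the transition state of the hydrogen member, 2.21 Å, is shorter than that bond at the transition state of the dimethylcarbamoyl member, 2.25 Å. The other new bond is N2-C4. Here you find that N2-C4 at the transition state of the hydrogen member, 2.39 Å, is longer than that bond at the transition state of the dimethylcarbamoyl member, 2.24 Å. At the transition state of the dimethylcarbamoyl member, C8-C7 and N2-C4 are about equally far along.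

What about the atom that carries the group? The charge on C8 at the transition state of the hydrogen member, -0.29 e, is more negative than that at the transition state of the dimethylcarbamoyl member, -0.18 e. The two members are about the same in the charge on N2 and the charge on C7, all at the transition state.

Where does each step end? The reaction energy in electronic energy between the separate, relaxed molecules of the two sides at ωB97M-V/def2-TZVP//B3LYP-D3(BJ)/def2-SVP in the gas phase for the hydrogen member, -60.5 kcal/mol, is lower than that for the dimethylcarbamoyl member, -55.8 kcal/mol.

And the N2-C4 distance at the transition state, beside the barrier?

In this pair the lower barrier in electronic energy above the separated molecules at ωB97M-V/def2-TZVP//B3LYP-D3(BJ)/def2-SVP in the gas phase goes with the longer N2-C4 distance at the transition state.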